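Which bonds are made and broken in the step `COC(=O)C[C:9]1([N+:6](C)(C)[O-:3])CC[CH2:1]1>>COC(=O)C[C:9]1=[CH:1]CC1.C[N:6](C)[OH:3]`, and how high is its barrier? The step drawn here, read from left to right, is a Cope elimination. The H1-O3 bond has to form, and the H1-C1 and C9-N6 bonds have to break. The reactant is a cyclobutane that carries a tertiary amine oxide on C9. C9 is a quaternary ring carbon: it bears N6 and a methylene group leading to the methyl ester, and its other two bonds lie in the ring. N6 carries a formal positive charge and bears two methyl groups and O3, which carries a formal negative charge. C1 is the ring methylene next to C9, and H1 is one of its two hydrogens. The chain O3, N6, C9, C1, H1 links the oxygen to the hydrogen it takes up. C1-C9 rises to a double bond in the new cyclobutene, where C1 bears one hydrogen and C9 the side chain of the ester. The other product is dimethylhydroxylamine: O3 now bears the former H1, and neither N6 nor O3 carries a formal charge. Geometries from B3LYP-D3(BJ)/def2-SVP; on them electronic energies in the gas phase, barriers from the reactant at its lowest located minimum. This step's barrier reads 32.8 kcal/mol at M06-2X/def2-TZVP and 31.8 kcal/mol at ωB97M-V/def2-TZVP, a move by -1.0 kcal/mol. Computed alike, 81 steps of its class show a median move of -0.7 kcal/mol; between -1.0 kcal/mol and 0.0 kcal/mol fall eight of ten moves: this step lies at the lower edge of that span. The ωB97M-V/def2-TZVP barrier of a next step computed alike is estimated from its M06-2X/def2-TZVP barrier by adding the class's median, and 0.7 kcal/mol is the allowance: for eight of ten or more of the counted steps the allowance was enough. By themselves this step's two barriers differ by 1.0 kcal/mol; adding the median gives 32.1 kcal/mol and leaves 0.3 kcal/mol: within the allowance. This step belongs to the 81 steps counted.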